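`CC(C)/[CH:9]=[S+:1]/[O-:3].C[C:7](C1CC1)=[CH2:8]>>CC(C)[C@H:9]1[S:1][O:3][CH2:8][C@@:7]1(C)C1CC1`

`CC(C)/[CH:9]=[S+:1]/[O-:3].C[C:7](c1ccco1)=[CH2:8]>>CC(C)[C@H:9]1[S:1][O:3][CH2:8][C@@:7]1(C)c1ccco1`

As drawn, from left to right, either reaction is a 1,3-dipolar cycloaddition of a sulfine (a thiocarbonyl oxide) to an alkene.

Single change between the two drawings: the group on C7, a cyclopropyl group in the cyclopropyl member and a 2-furyl group in the 2-furyl member. C7 is one of the two alkene carbons and it gains a bond here, which puts the varied group directly on an atom that gains a bond. The sulfine is the same molecule in both: C9 double-bonded to S1, an isopropyl group and a hydrogen on C9, O3 single-bonded to S1, positive formal charge on S1, negative on O3. The alkene partner has C7 double-bonded to C8; C8 is a bare methylene end, and C7 also holds a methyl group. The bond changes are the same for both members. Two bonds form, C9-C7 and O3-C8. C7-C8 drops to a single bond, and C9-S1 drops to a single bond. No bond is broken as drawn. Each product is a five-membered ring running S1, O3, C8, C7, C9, neutral at sulfur and oxygen. C9 keeps the isopropyl group, and C7 carries the methyl group and the varied group along with its two ring bonds. Both C7 and C9 are stereocentres, with the configuration given in the drawn products.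

For either member a barrier is the height above the separated molecules; the barriers are told at B3LYP-D3(BJ)/def2-SVP, in the gas phase, all of them; no lower barrier is named where the two lie within 1.0 kcal/mol; each structure is optimised at B3LYP-D3(BJ)/def2-SVP, and the harmonic frequencies are computed on it at the same level; the free energies are for 298.15 K, each molecule taken as an ideal gas at 1 atm; at the saddle point the two molecules move as one: of two molecules' translation and rotation only one molecule's is left, and the free energy counts that loss where the electronic energy does not. In electronic energy, the cyclopropyl member has a barrier of 11.5 kcal/mol and the 2-furyl member one of 8.7 kcal/mol, a gap of 2.8 kcal/mol with the 2-furyl member as the lower. The cyclopropyl member's barrier stands at 27.0 kcal/mol and the 2-furyl member's at 23.8 kcal/mol in free energy; the gap is 3.2 kcal/mol, and the lower barrier is the 2-furyl member's. Between electronic energy and free energy the two barriers move by +15.5 kcal/mol (the cyclopropyl member) and +15.1 kcal/mol (the 2-furyl member); the 2-furyl member's barrier less the cyclopropyl member's makes a gap of -2.8 kcal/mol before the change and of -3.2 kcal/mol after, a move of 0.4 kcal/mol. Taking the counted pairs of the class together, 436 pairs of 356 reactions, barriers move by 14.8 kcal/mol in the median, gaps by 0.4 kcal/mol, each taken without its sign; in eight of ten pairs the gap moves by 0.8 kcal/mol at most; where the gap is called in electronic energy, in 297 pairs, the order holds in free energy in 245, turns in none and is too close to call in 52; this pair is among those counted. Should a further pair of this class come up, the gap in free energy is usually found within 0.8 kcal/mol of the gap in electronic energy; against a gap's 0.4 kcal/mol, a barrier's own median move is 14.8 kcal/mol: twice as much or more; none of these numbers says how accurate the harmonic treatment is. For this pair the gap's move is 0.4 kcal/mol: within the 0.8 kcal/mol of eight in ten; and the order stands: the lower barrier is the 2-furyl member's in electronic energy and in free energy.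

How often such an estimate holds was counted on some computed cases of the class; for further cases it may hold less often.

A basis as small as def2-SVP describes oxidised sulfur poorly. The electronic barriers are better taken from ωB97M-V/def2-TZVP, which on the same geometries gives 23.3 kcal/mol for the cyclopropyl member and 20.7 kcal/mol for the 2-furyl member.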